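Here is the step as drawn: `C[C@H:9]([CH:7]=[CH2:3])[CH2:2][C:5](c1ccccc1)=[CH2:6]>>C/[CH:9]=[CH:7]/[CH2:3][CH2:6][C:5](c1ccccc1)=[CH2:2]`. The forecaster pictured one concerted move through a cyclic array of partial bonds.

I read the drawing for myself before going on. C9 carries the methyl group and is joined to C7 and C2. C7 is double-bonded to C3. C2 is joined to C5. C5 carries the phenyl group and is double-bonded to C6. C3 and C6 are the two terminal methylene carbons. In the same step C3-C6 forms and C9-C2 breaks. C7-C9 rises to a double bond, and C2-C5 rises to a double bond. C3-C7 drops to a single bond, and C5-C6 drops to a single bond.

As drawn, from left to right, this step is a Cope rearrangement.

The six atoms C2, C5, C6, C3, C7 and C9 make the ring, and its shape at the transition state is a chair.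

Now the reasoning from the structures alone. The forecaster reasoned that the old bond would have to stretch before the new one gave anything back. It judged that cyclic delocalization would keep the barrier beneath that of a simple homolysis. The forecaster argued that the phenyl group on C5 would delocalize radical character at a central carbon of the array. It expected a tighter transition state with shorter partial bonds than in the unsubstituted parent. The forecaster assumed that the methyl group on C9 would weaken the breaking bond slightly. It thought the same methyl group would make the new double bond more substituted and nudge the barrier down. The forecaster expected C9-C2 to be a little longer at the transition state than C3-C6. It concluded that the transition state would be central, like neither the reactant nor the product.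

That is the forecast, whole. I turn to the calculation and take one question at a time.

The barrier comes up now, and I need the convention for it: energies are given in electronic energy at PBE0-D3(BJ)/def2-SVP//B3LYP-D3(BJ)/def2-SVP in the gas phase, unless something else is named, and a barrier is counted from the minimum at the reactant end of the path. The calculation gives a 27.5 kcal/mol barrier in electronic energy above the minimum at the reactant end of the path at PBE0-D3(BJ)/def2-SVP//B3LYP-D3(BJ)/def2-SVP in the gas phase. The blind forecast of 29.0 kcal/mol for the barrier in electronic energy above the minimum at the reactant end of the path at PBE0-D3(BJ)/def2-SVP//B3LYP-D3(BJ)/def2-SVP in the gas phase lies 1.5 kcal/mol over the calculated value and counts as a hit.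

I note the balance of the step and move on: a reaction energy of -2.5 kcal/mol in electronic energy between the minima at the two ends of the path at PBE0-D3(BJ)/def2-SVP//B3LYP-D3(BJ)/def2-SVP in the gas phase.

Next, the geometry. The saddle point is a real one, with a single imaginary frequency of 457i cm-1. I start with the forming bond: C3-C6 measuring 1.54 Å at the product end of the path, and C3-C6 measuring 1.84 Å at the transition state. The forecast of 2.05 Å for C3-C6 is 0.21 Å longer than the calculated value.

Next comes the breaking bond: C9-C2 measuring 1.55 Å at the reactant end of the path, then C9-C2 measuring 1.80 Å at the transition state. The forecast of 2.12 Å for C9-C2 is 0.32 Å longer than the calculated value.

I put the pair side by side. C9-C2 at the transition state, 1.80 Å, is shorter than C3-C6, 1.84 Å.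

Lengths alone leave me short of an answer on progress, so I need another measure. Here by bond order is meant the Wiberg bond order in the IAO basis, by charge the IAO charge, at B3LYP-D3(BJ)/def2-SVP. The two partial bonds show C3-C6 with a bond order of 0.63 at the transition state and C9-C2 with a bond order of 0.66. Around the ring I read C7-C9 with a bond order of 1.28 and C2-C5 with a bond order of 1.26. Beside them stand C3-C7 with a bond order of 1.35 and C5-C6 with a bond order of 1.29.

Now the termini of the new bond. On one I set a charge of -0.30 e on C3 at the reactant end of the path beside a charge of -0.24 e on C3 at the transition state. On the other I set a charge of -0.30 e on C6 at the reactant end of the path beside a charge of -0.24 e on C6 at the transition state.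

How does the motion divide between the two bonds? Of the stretching of the two forming and breaking bonds in the imaginary mode, C3-C6 makes up 63%. The path runs in one stage, and along the path C9-C2 lags behind C3-C6.

I convert the bond orders into progress. C3-C6 has made 64% of its change in bond order at the transition state, and C9-C2 has made 32% of its change in bond order. On average the two forming and breaking bonds stand at 48% of their change in bond order.

One question remains: where on the path does the transition state stand? The blind forecast that the transition state would be central holds: the transition state is central. PBE0-D3(BJ)/def2-SVP puts this step's barrier too low: on the same geometries ωB97M-V/def2-TZVP gives 36.2 kcal/mol.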